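`C[c:3]1[n:11][cH:9][cH:1][n:6][n:8]1.CC[C:7](C)=[CH2:10]`

Two bonds to make, C3-C10 and C1-C7, and none to break outright, in `C[c:3]1[n:11][cH:9][cH:1][n:6][n:8]1.CC[C:7](C)=[CH2:10]>>CC[C@@:7]1(C)[C@H:1]2[CH:9]=[N:11][C@:3](C)([N:8]=[N:6]2)[CH2:10]1`. Everything else is a change of bond order. The ring partner, `C[c:3]1[n:11][cH:9][cH:1][n:6][n:8]1`, is a triazine: six ring atoms, in the order C3, N11, C9, C1, N6, N8, with a methyl group on C3 and one hydrogen each on C9 and C1. The alkene, `CC[C:7](C)=[CH2:10]`, has a methylene end, C10, and a substituted end, C7, which carries a methyl and an ethyl group.

Walk round the ring: C3 and C1 stand across from each other, with N11 and C9 on one side and N8 and N6 on the other. So the alkene spans the ring between these two carbons, and the drawn orientation puts C10 on C3 and C7 on C1.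

Now the bookkeeping, atom by atom. C3-C10 and C1-C7 form. C10-C7 drops to a single bond. In the ring, C3-N11, C3-N8, C9-C1 and N6-C1 each drop to a single bond, so C3 and C1 end up with four single bonds apiece. N11-C9 and N8-N6 each rise to a double bond.

That leaves `CC[C@:7]1(C)[CH2:10][C@:3]2(C)[N:11]=[CH:9][C@H:1]1[N:6]=[N:8]2`, a bicycle with C1 and C3 as bridgeheads and three two-atom bridges between them: C9 and N11, N6 and N8, C7 and C10. Any two bridges close a six-membered ring with the bridgeheads. All three nitrogens stay in the product. C3 and C7 each end with four bonds to non-hydrogen atoms, and C1 keeps its hydrogen.

How high is the saddle point on the way there?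

No structure was relaxed in a solvent: each number there rests on single points at the gas-phase geometries and is set against the gas phase; energies are electronic, at B3LYP-D3(BJ)/def2-SVP, the barrier counted from the complex of the two partners; 0.5 kcal/mol or less counts as about the same. This saddle point is the one that joins C3 to C10 and C1 to C7 in the same step. The calculation gives the step a barrier of 23.4 kcal/mol in the gas phase. C3 and C1 are the two ring carbons that take the new bonds. In the conductor-like model acetonitrile lowers the barrier by 0.9 kcal/mol and toluene lowers it by 0.5 kcal/mol: the second counts as about the same as in the gas phase. C10 is the methylene end of the alkene and C7 its substituted end. In SMD acetonitrile lowers the barrier by 0.3 kcal/mol and toluene raises it by 0.6 kcal/mol: the first counts as about the same as in the gas phase. C7 keeps its methyl and ethyl groups through the step. The two continuum models part most for toluene: SMD gives a barrier 1.1 kcal/mol higher than the conductor-like model. C3 keeps its methyl group through the step as well. By charge is meant the IAO charge. The labelled atoms are the six ring atoms C1, C3, C9, N6, N8 and N11 of the triazine and the two alkene carbons C7 and C10, and the bonds changing at them are the new C3-C10 and C1-C7, the ring bonds C3-N8, C3-N11, C9-C1, N6-C1, N8-N6 and N11-C9, and the alkene bond C10-C7. Signs aside, the labelled atoms bear about as much charge at the transition state as at the reactant end of the path. Take 100 steps computed alike whose labelled atoms bear about as much charge, signs aside, at the transition state: acetonitrile in the conductor-like model lowers the barrier in 51 of them, leaves it about the same in 33 and raises it in 16; this step is among the 51 with the lower barrier; in SMD acetonitrile leaves this step's barrier about the same.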